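In `Br[C@H:5]1[CH:1]=[CH:8][S:9]1>>Br/[CH:5]=[CH:1]/[CH:8]=[S:9]`, a bromine atom and one hydrogen sit on C5, which is a stereocentre as drawn and is bonded to S9 and C1 in a four-membered ring. Next to it, C1 carries one hydrogen and is joined by the ring's double bond to C8, which also carries one hydrogen and is singly bonded to S9. S9 bears no substituent. As drawn, from left to right, this step is a four-electron ring opening of a 2H-thiete. S9-C5 breaks, and the ring is lost. C1-C5 rises to a double bond, C8-C1 drops to a single bond, and S9-C8 rises to a double bond. The product is an open-chain thioaldehyde: C8 bears terminal sulfur, and C5, now an alkene carbon, bears bromine trans to C8 as drawn. Barriers from the reactant at its lowest located minimum, in electronic energy, in the gas phase, on geometries optimised at B3LYP-D3(BJ)/def2-SVP. At B3LYP-D3(BJ)/def2-SVP this step's barrier is 17.6 kcal/mol, at B3LYP-D3(BJ)/def2-TZVP 18.2 kcal/mol: a move by +0.6 kcal/mol. Of its class 106 steps are computed alike: for them that move has a median of 0.0 kcal/mol, and eight of ten lie between -0.3 kcal/mol and +0.6 kcal/mol: this step lies at the upper edge of that span. Little comes from the class's median move, 0.0 kcal/mol, so look to the allowance; the class's median added to the barrier at B3LYP-D3(BJ)/def2-SVP estimates the barrier at B3LYP-D3(BJ)/def2-TZVP for a next step computed alike, 0.6 kcal/mol being the allowance: eight of ten or more of the steps counted came within the allowance. By themselves this step's two barriers differ by 0.6 kcal/mol; counting the median in, the sum is 17.6 kcal/mol, the distance 0.6 kcal/mol: within the allowance. This step belongs to the 106 steps counted.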